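Bonds to be made and broken, read off the labels of `CC1=C(N(c2ccc(S(=O)(=O)N3CCN(C)CC3)cc2F)[C:5](=[O:2])[O:8][C:4](C)(C)[CH3:9])N[C@@H]2C=CC(c3cnn(C4CC4)c3)=CN2C1=O>>CC1=C(N(c2ccc(S(=O)(=O)N3CCN(C)CC3)cc2F)[C:5]([OH:2])=[O:8])N[C@@H]2C=CC(c3cnn(C4CC4)c3)=CN2C1=O.C[C:4](C)=[CH2:9]`: O2-H9 forms, while O8-C4 and C9-H9 break. In kind, the step is a loss of isobutene from a tert-butyl carbamate.

Which groups sit on the reacting atoms? C5 is the carbonyl carbon of the carbamate: it is double-bonded to O2, single-bonded to O8, and attached to a nitrogen that also carries the fluorinated aryl ring and a carbon of the bicyclic core. O8 links C5 to C4. C4 bears two methyl groups besides C9, and C9 is itself a methyl carbon, with H9 among its hydrogens.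

What else differs between the two sides? H9 is bonded to C9 in the reactant and to O2 in the product. In the product, C5-O2 turns into a single bond, C5-O8 becomes double, and C4-C9 becomes a double bond.

Between which atoms does H9 lie at the transition state, and how far apart are O8 and C4 there? For the two bonds that break, the computation shows an O8-C4 length of 1.47 Å at the path's start and a C9-H9 distance of 1.09 Å at the reactant end of the path. The saddle point shows O2-H9 of length 1.43 Å and O8-C4 at 2.25 Å and C9-H9 at 1.24 Å. For the bond that forms, the computed structure shows an O2-H9 length of 0.98 Å at the path's end.

Next, the bonds themselves: the Wiberg bond orders were computed with GFN2-xTB. How much bonding do the three bonds around H9 and O8 carry in that one picture? The calculation assigns an O2-H9 bond order of 0.26 at the saddle, a C9-H9 bond order of 0.55 and an O8-C4 bond order of 0.16.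

What do the bonds at C5 and the C4-C9 bond show in the same picture? The carbamate carbon C5 carries a C5-O2 bond order of 1.36 and a C5-O8 bond order of 1.48, and C4 carries a C4-C9 bond order of 1.37.

How high does the barrier lie, and where does the step finish? Both energies and geometries are those of OrbMol v2, which is a neural network potential. The potential imitates ωB97M-V in def2-TZVPD. Every electronic energy holds a correction from a small network trained on related steps at the potential's target DFT level. For the energies, the zero is the minimum on the reactant side, in gas-phase electronic energy. For this step the calculation arrives at an activation barrier of 40.9 kcal/mol. The step closes with an energy of reaction of 12.3 kcal/mol from one end of the path to the other, where the products stay together as one complex. A single initial conformer underlies the barrier. Zero-point energy is left out of the electronic energies, while a hydrogen moves in this step.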